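Start with the ring of atoms where the bonds change: at the transition state of `CC[N+:4](=[CH2:6])[O-:7].N#CC[CH:8]=[CH2:9]>>CC[N:4]1[CH2:6][C@@H:8](CC#N)[CH2:9][O:7]1`, the reacting atoms form a ring of five, and you can name each of them from the labels. Which five? N4, C6 and O7 come from the nitrone on the left, C8 and C9 from the other molecule.

Look at the nitrone. N4 carries the ethyl group and a formal positive charge. It is double-bonded to the methylene carbon C6 and single-bonded to O7, which carries a formal negative charge. So you have a chain of three atoms, with a carbon at one end and an oxygen at the other.

Now the other molecule. Its double bond runs between C8, which carries the cyanomethyl group, and C9, a terminal methylene end. The cyano group and its methylene link bear no labels, and nothing changes there.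

What has to happen to close the ring? Each end of the chain needs a new bond to the alkene. The product tells you which end goes where: C6-C8 forms and O7-C9 forms, so C6 is bonded to the carbon with the side chain and O7 to the terminal methylene end. And the old double bonds? C6-N4 drops to a single bond, and C8-C9 drops to a single bond. N4-O7 is drawn single on both sides, but the formal charges on N4 and O7 are gone from the product as drawn.

Go round that product from N4 through C6, C8 and C9 to O7 and back to N4, and you have read off an isoxazolidine. The ethyl group stays on N4, and C8 is a stereocentre, drawn with one configuration. C6-C8 and O7-C9 form in the same step, and the transition state is exo.

How high is this saddle point?

Energies are electronic, at B3LYP-D3(BJ)/def2-SVP; the barrier is counted from the complex of the two partners; each number in a solvent rests on single points at the gas-phase geometries and is set against the gas phase; 0.5 kcal/mol or less counts as about the same. For the exo transition state the calculation gives a barrier of 18.1 kcal/mol in the gas phase. The conductor-like model lowers the barrier by 1.0 kcal/mol in acetonitrile and lowers it by 0.5 kcal/mol in toluene: the second counts as about the same as in the gas phase. SMD lowers the barrier by 1.5 kcal/mol in acetonitrile and lowers it by 0.8 kcal/mol in toluene. Which of the two continuum models is used, the conductor-like one or SMD, moves the barrier by no more than 0.5 kcal/mol for either solvent. The charges are IAO charges. The labelled atoms are N4, C6 and O7 of the nitrone and C8 and C9 of the alkene, and at them C6-C8 and O7-C9 form, and C6-N4 and C8-C9 drop to single bonds. The labelled atoms bear 0.28 e less charge, whatever its sign, at the transition state than at the reactant end of the path. Of every 100 steps computed alike whose labelled atoms bear over 0.10 e less charge, signs aside, at the transition state, acetonitrile in the conductor-like model lowers the barrier in 31, leaves it about the same in 36 and raises it in 33: this step is one of the 31 with the lower barrier; in SMD acetonitrile lowers this step's barrier.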